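`C[C:4]([CH:3]=[CH2:7])=[CH2:8].N#C[C:1]#[C:2]C#N`

Which bonds between C7, C1, C8 and C2 have to be made, and which have to be broken, in `C[C:4]([CH:3]=[CH2:7])=[CH2:8].N#C[C:1]#[C:2]C#N>>C[C:4]1=[CH:3][CH2:7][C:1](C#N)=[C:2](C#N)[CH2:8]1`?

The step drawn here, read from left to right, is a Diels-Alder reaction with an alkyne as the dienophile.

C7-C1 forms and C8-C2 forms: these are the two new bonds, and they join the two molecules. No bond breaks outright; every other change is a change of bond order between atoms that stay bonded. C7-C3 drops to a single bond. C4-C8 drops to a single bond. C3-C4, drawn as a single bond in the diene, rises to a double bond. C1-C2 drops from a triple to a double bond.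

The diene is isoprene, a chain of four carbons running C7, C3, C4, C8. Its two outer atoms, C7 and C8, are methylene ends with two hydrogens each, and these are the atoms that take up the new bonds. Of the inner atoms, C3 carries one hydrogen and C4 carries a methyl group, and the methyl-bearing C4 is the neighbour of C8. The dienophile is dicyanoacetylene: C1 and C2 are the two carbons of the triple bond, and each of them carries one cyano group and no hydrogen.

At the saddle point the reacting atoms form a ring of six atoms.

The product is a six-membered carbon ring with its double bonds at C3-C4 and C1-C2 and with methylene groups at C7 and C8; the methyl group stays on C4, and a cyano group stays on each of C1 and C2.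

Counted from the separated molecules: electronic energies, gas phase, geometries from B3LYP-D3(BJ)/def2-SVP throughout.

0.0 kcal/mol: by so much this step's barrier moves from M06-2X/def2-TZVP, 15.3 kcal/mol, to ωB97M-V/def2-TZVP, 15.3 kcal/mol.

Of its class 78 steps are computed alike: for them that move has a median of +0.1 kcal/mol, and eight of ten lie between -0.5 kcal/mol and +0.7 kcal/mol: this step lies inside that span.

The class's median move, +0.1 kcal/mol, is small: what counts on a next step of this class computed alike is the allowance: the barrier at M06-2X/def2-TZVP with the median added came within 0.6 kcal/mol of the barrier at ωB97M-V/def2-TZVP in eight of ten or more of these steps.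

On this step itself 15.3 kcal/mol with the median added gives 15.4 kcal/mol, 0.1 kcal/mol from the 15.3 kcal/mol at ωB97M-V/def2-TZVP: within that allowance; with nothing added the two barriers lie 0.0 kcal/mol apart; this step is one of the 78 steps counted.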